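The forecaster thought at once of an internal proton transfer. In `N/C=N\[C:3](=[CH2:1])[NH:8][OH:4]` the hydrogen H4 sits on the oxygen O4, and in `NC=[N+]=[C:3]([CH3:1])[NH:8][O-:4]` it sits on the methylene carbon C1. So O4-H4 breaks and C1-H4 forms, and the reacting atoms H4, O4, N8, C3 and C1 make a ring of five atoms at the transition state.

What would one need to know to place the hydrogen between its two partners? The forecaster reasoned that the drawn product carries separated formal charges, a positive nitrogen and a negative oxygen. It reasoned that nothing in the gas phase would steady such charges, so the product should lie high above the neutral reactant. From that the forecaster concluded that the transition state would look like the product and be late. The hydrogen was expected to be largely bound to carbon already and well detached from oxygen. For the barrier the forecaster argued that bending the hydroxyl hydrogen toward what it mistook for a weakly basic alkene carbon (C1 is in fact the electron-rich, basic carbon of an enamine) would be costly by itself, and it thought that the cost of charge separation would come on top.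

Where does the hydrogen stand? At the ends of the path the calculation gives an O4-H4 distance of 0.98 Å at the reactant end of the path and a C1-H4 distance of 1.10 Å at the product end of the path. At the saddle point it gives C1-H4 at 1.44 Å and O4-H4 at 1.27 Å at the transition state.

Lengths alone do not say how far a bond has changed, so a second measure is needed: bond orders are Wiberg bond orders in the IAO basis and charges are IAO charges, at B3LYP-D3(BJ)/def2-SVP. The calculation gives a C1-H4 bond order of 0.47 at the transition state and an O4-H4 bond order of 0.43. Set against the end points, C1-H4 has covered 48% of the way to its product bond order, and O4-H4 has covered 50% of the way to its product bond order. As a single figure, on average the two forming and breaking bonds stand at 49% of their change in bond order. On the course of the path, along the path the bonds change in one stage.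

How is the charge spread over the three atoms of the transfer? The calculation gives H4 with a charge of 0.33 e at the reactant end of the path and H4 with a charge of 0.24 e at the transition state. For the carbon it gives C1 with a charge of -0.48 e at the reactant end of the path and C1 with a charge of -0.55 e at the transition state. For the oxygen it gives O4 with a charge of -0.42 e at the reactant end of the path and O4 with a charge of -0.47 e at the transition state.

What about the rest of the ring? There the calculation gives a C3-C1 bond order of 1.23 and an N8-C3 bond order of 1.36.

Now the energies, and before them the convention: energies are given in electronic energy at ωB97M-V/def2-TZVP//B3LYP-D3(BJ)/def2-SVP in the gas phase, unless something else is named, and a barrier is counted from the minimum at the reactant end of the path. How high is the saddle point? The calculation gives a barrier of 25.3 kcal/mol in electronic energy above the minimum at the reactant end of the path at ωB97M-V/def2-TZVP//B3LYP-D3(BJ)/def2-SVP in the gas phase. And where does the product lie? The calculation gives a reaction energy of -3.2 kcal/mol in electronic energy between the minima at the two ends of the path at ωB97M-V/def2-TZVP//B3LYP-D3(BJ)/def2-SVP in the gas phase. At this level and between these minima, the guess that the product would lie high above the reactant does not hold.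

The verdicts remain, item by item. On the forming bond, the blind forecast of 1.38 Å for C1-H4 at the transition state came out 0.06 Å too short, which counts as a hit. On the breaking bond, the forecast of 1.32 Å for O4-H4 came out 0.05 Å too long, which counts as a hit. On the look of the saddle point, the blind forecast that the transition state would be late does not hold: this is a central transition state. On the height, the blind forecast of 45.0 kcal/mol for the barrier in electronic energy above the minimum at the reactant end of the path at ωB97M-V/def2-TZVP//B3LYP-D3(BJ)/def2-SVP in the gas phase came out 19.7 kcal/mol too high.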